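Look at the step as drawn, `[H]/N=[CH:5]/[CH2:4]/[C:7](N)=[N:6]/N>>[H]/N=[CH:5]/[N:6](N)[C:7](N)=[CH2:4]`, and tell me which bonds have to be made and broken. C5-N6 forms and C4-C5 breaks. What else has to change? C4-C7 rises to a double bond, and C7-N6 drops to a single bond. So C5 ends up bonded to N6 in place of C4, while C7 stays bonded to both of those atoms. The amino groups on C7 and N6 stay on their atoms. At the saddle point the reacting atoms C4, C5, N6 and C7 form a ring of four atoms.

Where do the structures come from? The saddle point and the minima on both sides were optimised at B3LYP-D3(BJ)/def2-SVP in the gas phase. Every other level you meet today is a single point on those structures. So what is open? How high is the barrier at the geometry's own level? What do the other levels give for this saddle point? And how far does each one stand from the geometry's own level?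

You need the convention for the numbers now: energies are given in electronic energy at B3LYP-D3(BJ)/def2-SVP in the gas phase, unless something else is named, and a barrier is counted from the minimum at the reactant end of the path. How high, then, is this step? You are looking at a barrier of 50.9 kcal/mol in electronic energy above the minimum at the reactant end of the path at B3LYP-D3(BJ)/def2-SVP in the gas phase.

Now the single points. What comes out at B3LYP/def2-SVP? For this step the calculation gives a barrier of 51.3 kcal/mol in electronic energy above the minimum at the reactant end of the path at B3LYP/def2-SVP//B3LYP-D3(BJ)/def2-SVP in the gas phase. And at M06-2X/def2-TZVP? Here you have a barrier of 51.7 kcal/mol in electronic energy above the minimum at the reactant end of the path at M06-2X/def2-TZVP//B3LYP-D3(BJ)/def2-SVP in the gas phase.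

Turn to the other end of the path. The product `[H]/N=[CH:5]/[N:6](N)[C:7](=[CH2:4])N` has C5 on N6 and a double bond between C4 and C7. How do the two minima stand to each other? Take the geometry's own level again. The step comes with a 1.0 kcal/mol reaction energy in electronic energy between the minima at the two ends of the path at B3LYP-D3(BJ)/def2-SVP in the gas phase. What about B3LYP/def2-SVP? Its single point gives a 1.8 kcal/mol reaction energy in electronic energy between the minima at the two ends of the path at B3LYP/def2-SVP//B3LYP-D3(BJ)/def2-SVP in the gas phase. And M06-2X/def2-TZVP? There the step has a 3.4 kcal/mol reaction energy in electronic energy between the minima at the two ends of the path at M06-2X/def2-TZVP//B3LYP-D3(BJ)/def2-SVP in the gas phase.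

Back to the barrier, with each level set beside the geometry's own. What does the dispersion term do here? At B3LYP-D3(BJ)/def2-SVP, in electronic energy, the D3(BJ) dispersion term moves the barrier, counted from the minimum at the reactant end of the path, by 0.4 kcal/mol, which counts as about the same. And how far does M06-2X/def2-TZVP stand from the geometry's own level? Going from B3LYP-D3(BJ)/def2-SVP to M06-2X/def2-TZVP//B3LYP-D3(BJ)/def2-SVP, in electronic energy in the gas phase, moves the barrier, counted from the minimum at the reactant end of the path, by 0.8 kcal/mol, which counts as about the same.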